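On the left of `CC(=O)c1ccc([C:1](=[O:3])/[CH:6]=[C:9](/C)[O:5][SiH3:7])cc1>>CC(=O)c1ccc(/[C:1]([O:3][SiH3:7])=[CH:6]/[C:9](C)=[O:5])cc1`, C1 carries a benzene ring and a carbonyl oxygen, O3, while C9 carries a methyl group and O5, and O5 carries the silyl group. The step drawn here, read from left to right, is a 1,5-shift of a silyl group between the two oxygens of a silyl enol ether of a 1,3-dicarbonyl compound. The reactant holds three oxygens. O3 belongs to a ketone: C1 is double-bonded to it and single-bonded to C6 and to the benzene ring. A second ketone, the acetyl group, stands on that ring opposite C1; it carries no label and is drawn the same on both sides. C6 bears one hydrogen and is double-bonded to C9. O5 is single-bonded to C9 and to Si7, and Si7 bears three hydrogens. C1 and C9 bear no hydrogen. O3 and O5 are the two ends of a chain of five atoms: O3, C1, C6, C9 and O5. One bond forms, O3-Si7, and one breaks, O5-Si7. The four bonds of the chain change order: C1-C6 rises to a double bond and C9-O5 rises to a double bond, while O3-C1 drops to a single bond and C6-C9 drops to a single bond. In the product, C9 bears the methyl group and a ketone oxygen, O5, and C1 bears the benzene ring, O3 with the silyl group on it, and a double bond to C6. The two ends of the chain carry different groups, a benzene ring on C1 and a methyl group on C9, so the product is a different compound from the reactant, with the same atoms.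

On geometries from B3LYP-D3(BJ)/def2-SVP throughout: electronic energies in the gas phase, with barriers from the reactant at its lowest located minimum. 4.7 kcal/mol at B3LYP/def2-SVP, 4.5 kcal/mol at B3LYP-D3(BJ)/def2-SVP: this step's barrier moves by -0.2 kcal/mol between the two. The 96 steps of its class computed alike show -0.3 kcal/mol in the median for that change, eight of ten between -0.8 kcal/mol and +0.4 kcal/mol: this step lies inside that span. A small median move, -0.3 kcal/mol: what counts on a next step of this class computed alike is the allowance, 0.7 kcal/mol around the barrier at B3LYP/def2-SVP with the median added: it held in eight of ten or more of these steps. This step's own sum, 4.4 kcal/mol, misses its barrier at B3LYP-D3(BJ)/def2-SVP by 0.1 kcal/mol: within the allowance; with nothing added the two barriers lie 0.2 kcal/mol apart; this step is one of the 96 steps counted.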